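The forecaster thought first about where charge would sit in the two molecules. The step as drawn is `C[C:6]#[N+:5][CH2-:3].CCO[C:7]1=[CH:9]CCC1>>CCO[C@:7]12CCC[C@H:9]1[C:6](C)=[N:5][CH2:3]2`. The step drawn here, read from left to right, is a 1,3-dipolar cycloaddition of a nitrile ylide to an alkene. Partner A is `[CH2-:3][N+:5]#[C:6]C`, which bears C3, N5 and C6, and partner B is `CCO[C:7]1=[CH:9]CCC1`, which bears C7 and C9. C6-C9 and C3-C7 are the two bonds that form. The product has a five-membered ring holding the nitrogen, fused to the cyclopentane ring. The ethoxy group stands on C7 and the methyl group on C6.

How high should the climb be? The forecaster reasoned that the methylene end C3 should carry negative charge and that C6 should carry positive character. The forecaster judged the dipole to be strongly nucleophilic. The forecaster argued that the ethoxy group would make the alkene electron-rich as well. Such a pairing should be electronically mismatched, and that should push the barrier up. The great reactivity of nitrile ylides should pull the other way, and from these two pulls the forecaster inferred a figure for the barrier.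

Would the two new bonds form in step? The forecaster reasoned that they should form out of step. The ethoxy group should make C9 the nucleophilic alkene carbon and C7 the electrophilic one. C6 was thought to be the electrophilic end of the dipole, probably mistakenly, as that carbon is usually the nucleophilic end of a simple nitrile ylide; on the forecaster's premise, the C6-C9 contact should lead the approach and that bond should be well formed at the transition state. The forecaster expected a poorer orbital match to hold C3-C7 back, and it thought the quaternary centre growing at C7 would do the same. That bond should stay the longer of the two by a clear margin, and the forecaster guessed a distance for each.

What should the transition state look like? The dipole was thought to be high in energy and the step strongly exothermic, so ring closure should begin while the fragments would still be far from product geometry. The forecaster thought the lagging C3-C7 distance pointed the same way. An early transition state should result.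

Now the calculation, and first the height of the climb. Unless something else is named, an energy here is an electronic energy with zero-point energy at ωB97M-V/def2-TZVP on geometries from B3LYP-D3(BJ)/def2-SVP in the gas phase and a barrier is counted from the complex of the two partners. The calculation gives a 17.8 kcal/mol barrier at ωB97M-V/def2-TZVP//B3LYP-D3(BJ)/def2-SVP in the gas phase, in electronic energy with zero-point energy, above the complex of the two partners. The blind forecast of 15.0 kcal/mol for the barrier in electronic energy with zero-point energy above the complex of the two partners at ωB97M-V/def2-TZVP//B3LYP-D3(BJ)/def2-SVP in the gas phase proved 2.8 kcal/mol too low. The step as a whole comes with a -62.6 kcal/mol reaction energy at ωB97M-V/def2-TZVP//B3LYP-D3(BJ)/def2-SVP in the gas phase, in electronic energy with zero-point energy, between the minima at the two ends of the path.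

Which pair of frontier orbitals lies closer in energy? The gap from the HOMO of partner A to the LUMO of partner B at B3LYP-D3(BJ)/def2-SVP, 6.4 eV, is larger than the gap from the HOMO of partner B to the LUMO of partner A at B3LYP-D3(BJ)/def2-SVP, 5.6 eV.

How far apart do the reacting carbons stand at the saddle point? The optimised structure has C6-C9 at 2.40 Å at the transition state. The forecast of 2.25 Å for C6-C9 proved 0.15 Å too short, which counts as a hit. The other forming bond shows C3-C7 at 2.44 Å. The forecast of 2.70 Å for C3-C7 proved 0.26 Å too long. For comparison, the path ends with C6-C9 at 1.52 Å at the product end of the path and C3-C7 at 1.56 Å.

Has charge crossed between the partners by then? The charges are IAO charges and the bond orders are of Wiberg's kind, in the IAO basis, at B3LYP-D3(BJ)/def2-SVP. Partner A has given up 0.07 e of charge at the transition state, and partner B has taken up 0.07 e of charge at the transition state.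

How much of each bond is there at that point? The two forming bonds show a C6-C9 bond order of 0.24 at the transition state and a C3-C7 bond order of 0.25. The partners' own bonds stand at a C9-C7 bond order of 1.54 and a C3-N5 bond order of 1.40. C6-C9 has made 25% of its change in bond order, and C3-C7 has made 26% of its change in bond order. C3-C7 and C6-C9 are about equally far along at the transition state. The forecast that they would form out of step, with C6-C9 clearly ahead, does not hold. The two forming bonds have made 25% of their change in bond order on average at the transition state. The blind forecast that the transition state would be early holds: this is an early transition state.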